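`c1(C(=O)N[CH2:7][C@H:6]2[CH2:2][O:4][CH2:5][CH2:3][CH2:1]2)n[nH]c2ccc(cc21)-c1cccc(F)c1F`

A: The ring C6-C2-O4-C5-C3-C1 is the part that moves in `c1(C(=O)N[CH2:7][C@H:6]2[CH2:2][O:4][CH2:5][CH2:3][CH2:1]2)n[nH]c2ccc(cc21)-c1cccc(F)c1F`.

B: I read a saturated ring with O4 as its only heteroatom. C2 and C5 flank that oxygen, C1 and C3 are plain methylenes, and C6 is the one ring carbon with a substituent.

A: Yes, and C6 is also a stereocentre. It carries C7, a methylene, and C7 is bonded to the amide nitrogen. The amide carbonyl sits on the pyrazole part of an indazole, and the benzene part of that indazole bears a phenyl ring with two fluorines on neighbouring carbons.

B: All of that aromatic end hangs from C6 through C7, then. Is any bond made or broken along the way?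

A: No bond forms or breaks: this is a tetrahydropyran ring passing out of its chair.

B: Where do the energies and shapes in this account come from?

A: The structures and energies were produced by a neural network potential named OrbMol v2.

B: The drawing leaves the shape open. Where does the side chain stand at the start, and where does the ring go?

A: In the chair, C7 on C6 is equatorial. From the chair the ring passes to a twist-boat.

B: How does the pucker of the ring run along that path?

A: The ring's puckering amplitude moves from 0.56 Å through 0.58 Å in the transition state to 0.77 Å.

B: And what stands behind those geometries?

A: The potential imitates ωB97M-V with def2-TZVPD.

B: Then the climb itself. What does it cost, and on which scale?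

A: Numbers mean gas-phase electronic energy, measured from the starting minimum, unless said otherwise. The ring pays a 10.4 kcal/mol barrier in electronic energy to reach the saddle point. The path began from a single initial conformer.

B: What happens to that figure once the thermal terms enter?

A: The same climb then costs a barrier of 10.1 kcal/mol in free energy at 298 K, low modes after Grimme.

B: Where does the twist-boat lie against the chair?

A: The end lies 5.6 kcal/mol above the start in electronic energy. In free energy at 298 K the end lies at 5.3 kcal/mol against the start.

B: And what stands between the twist-boat and the return to the chair?

A: The ring faces a barrier of 4.8 kcal/mol in electronic energy for the way back.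

B: Does the path carry on to the other chair?

A: The step stops before the other chair, which was not computed.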